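`CC[C:9]#[N+:2][CH2-:3].CC(C)[C:4]#[C:8]C`

Two bonds have to be made, C9-C8 and C3-C4, and none is drawn as broken in `CC[C:9]#[N+:2][CH2-:3].CC(C)[C:4]#[C:8]C>>CC[C:9]1=[N:2][CH2:3][C:4](C(C)C)=[C:8]1C`. As drawn, from left to right, this step is a 1,3-dipolar cycloaddition of a nitrile ylide to an alkyne. The ylide `[CH2-:3][N+:2]#[C:9]CC` is a chain of three atoms: C9 carries an ethyl group and a triple bond to N2, which bears the formal positive charge, and N2 is joined to the methylene carbon C3, which bears the formal negative charge. The alkyne `C[C:8]#[C:4]C(C)C` has different groups at its two ends: C4 carries an isopropyl group and C8 a methyl group. The new C9-C8 bond joins the ethyl-bearing end of the ylide to the methyl-bearing alkyne carbon, and the new C3-C4 bond joins the methylene end to the isopropyl-bearing alkyne carbon. The product `CC[C:9]1=[N:2][CH2:3][C:4](C(C)C)=[C:8]1C` is a neutral five-membered ring of C9, N2, C3, C4 and C8, with a carbon-nitrogen double bond at C9, a double bond C8-C4 and a ring methylene group at C3. Gas phase, electronic energies, barriers from the separated molecules; the geometries come from B3LYP-D3(BJ)/def2-SVP. Between B3LYP-D3(BJ)/def2-SVP and B3LYP-D3(BJ)/def2-TZVP this step's barrier moves by +1.8 kcal/mol: from 8.7 kcal/mol to 10.5 kcal/mol. In its class the 415 steps computed alike have a median move of +1.6 kcal/mol; the middle eight tenths reach from +1.3 kcal/mol to +2.2 kcal/mol: this step lies inside that span. Take what B3LYP-D3(BJ)/def2-SVP gives for the barrier of a next step computed alike, add the class's median, and the result estimates the B3LYP-D3(BJ)/def2-TZVP barrier within an allowance of 0.6 kcal/mol: among the steps counted the allowance covered eight of ten or more. The bare distance between this step's two barriers is 1.8 kcal/mol; the class's median added gives a sum of 10.3 kcal/mol, 0.2 kcal/mol away: within the allowance. This step is itself among the 415 steps counted.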